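`C[CH:1](C)[C:3]1([Se@@:2](C)=[O:4])CCCC1`

Let us begin with what is on the board. We have a ring of five carbons. One of its carbons, C3, carries Se2, and Se2 bears a methyl group and the oxygen O4. Beside C3 sits C1, with two methyl groups and one hydrogen, H1. Written out, the step is `C[CH:1](C)[C:3]1([Se@@:2](C)=[O:4])CCCC1>>C[C:1](C)=[C:3]1CCCC1.C[Se:2][OH:4]`. So H1-O4 forms, H1-C1 breaks, C3-Se2 breaks, Se2-O4 drops to a single bond, and C1-C3 rises to a double bond.

The step drawn here, read from left to right, is a selenoxide syn elimination.

Before we look at any energy, let us follow the forecaster. The forecaster reasoned that the tether would hold O4 close to H1. It argued that a tertiary carbon-hydrogen bond would be weaker, and that an electronegative oxygen on a polarized selenium-oxygen bond would ease the transfer further. The forecaster expected the step as a whole to run downhill in electronic energy. It reasoned that the tetrasubstituted alkene would supply the push.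

Now we need numbers. What follows is electronic energy at ωB97M-V/def2-TZVP on geometries from B3LYP-D3(BJ)/def2-SVP in the gas phase, with each barrier counted from the reactant at its lowest located minimum, wherever nothing else is named. At the top of the climb, the calculation finds a 26.3 kcal/mol barrier at ωB97M-V/def2-TZVP//B3LYP-D3(BJ)/def2-SVP in the gas phase, in electronic energy, above the reactant at its lowest located minimum. The blind forecast of 21.0 kcal/mol for the barrier in electronic energy above the reactant at its lowest located minimum at ωB97M-V/def2-TZVP//B3LYP-D3(BJ)/def2-SVP in the gas phase was 5.3 kcal/mol too low.

Let us walk through the kinds of energy at this same saddle point. With zero-point energy on the board, we have a 22.4 kcal/mol barrier at ωB97M-V/def2-TZVP//B3LYP-D3(BJ)/def2-SVP in the gas phase, in electronic energy with zero-point energy, above the reactant at its lowest located minimum. The enthalpy of activation is the enthalpy of the saddle point minus that of the reactant, the heat we must supply at constant pressure to reach the top. Enthalpy then gives us a 22.6 kcal/mol barrier at ωB97M-V/def2-TZVP//B3LYP-D3(BJ)/def2-SVP in the gas phase, in enthalpy, above the reactant at its lowest located minimum. Free energy brings us to a 21.6 kcal/mol barrier at ωB97M-V/def2-TZVP//B3LYP-D3(BJ)/def2-SVP in the gas phase, in free energy (harmonic, 1 atm), above the reactant at its lowest located minimum. Turning to the low modes, we write a 21.8 kcal/mol barrier at ωB97M-V/def2-TZVP//B3LYP-D3(BJ)/def2-SVP in the gas phase, in free energy (low modes after Grimme, 1 atm), above the reactant at its lowest located minimum. Turning to the standard state, we note a 21.6 kcal/mol barrier at ωB97M-V/def2-TZVP//B3LYP-D3(BJ)/def2-SVP in the gas phase, in free energy (harmonic, 1 M), above the reactant at its lowest located minimum and a 21.8 kcal/mol barrier at ωB97M-V/def2-TZVP//B3LYP-D3(BJ)/def2-SVP in the gas phase, in free energy (low modes after Grimme, 1 M), above the reactant at its lowest located minimum.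

Where does the count start? The minimum at the reactant end of the path is a zero of its own, and from it we read a 21.3 kcal/mol barrier at ωB97M-V/def2-TZVP//B3LYP-D3(BJ)/def2-SVP in the gas phase, in electronic energy, above the minimum at the reactant end of the path.

Now, where does the step lead? The path has a reaction energy of -13.4 kcal/mol at ωB97M-V/def2-TZVP//B3LYP-D3(BJ)/def2-SVP in the gas phase, in electronic energy, between the minima at the two ends of the path. The same path also carries a reaction energy of -16.2 kcal/mol at B3LYP-D3(BJ)/def2-SVP in the gas phase, in electronic energy, between the minima at the two ends of the path. The molecules themselves show a reaction energy of -0.5 kcal/mol at ωB97M-V/def2-TZVP//B3LYP-D3(BJ)/def2-SVP in the gas phase, in electronic energy, between the separate, relaxed molecules of the two sides. The blind forecast of -6.0 kcal/mol for the reaction energy in electronic energy between the separate, relaxed molecules of the two sides at ωB97M-V/def2-TZVP//B3LYP-D3(BJ)/def2-SVP in the gas phase was 5.5 kcal/mol too low.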